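`C[C:4]1(C)[CH:7]=[CH:1][C:2]([N+](=O)[O-])=[CH:9][S:8]1`

Two methyl groups sit on C4, which is bonded to S8 and C7. The nitro group sits on C2, which is bonded to C1 and double-bonded to C9, and C9 is the other ring neighbour of S8. The ring holds six atoms: S8, C4, C7, C1, C2 and C9. The step as drawn is `C[C:4]1(C)[CH:7]=[CH:1][C:2]([N+](=O)[O-])=[CH:9][S:8]1>>C[C:4](C)=[CH:7]/[CH:1]=[C:2](/[N+](=O)[O-])[CH:9]=[S:8]`.

What happens to that ring? The step drawn here, read from left to right, is a six-electron ring opening of a 2H-thiopyran, in which the bond from sulfur to the saturated ring carbon breaks, to an open-chain thiocarbonyl compound with a cis middle double bond. On the right of the arrow there is no ring: S8 ends the chain, double-bonded to C9, and C4 ends the other side with its two methyl groups, double-bonded to C7.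

Which bonds change as drawn? S8-C4 breaks. S8-C9 rises to a double bond, C4-C7 rises to a double bond and C1-C2 rises to a double bond. C7-C1 drops to a single bond and C2-C9 drops to a single bond. The two methyl groups stay on C4, and the nitro group stays on C2.

On what structures do the energies rest? The saddle point and the minima on both sides were optimised at B3LYP-D3(BJ)/def2-SVP, and that is the geometry's own level. Every other level here is a single point on those geometries. Two questions stay open: how far the barrier differs from level to level, and how high it is at each. Unless the sentence names something else, read every energy as electronic energy at B3LYP-D3(BJ)/def2-SVP in the gas phase and every barrier as measured from the reactant at its lowest located minimum.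

How far does the barrier differ from level to level? The level that differs in basis set comes to begin with. In electronic energy in the gas phase, the change from B3LYP-D3(BJ)/def2-SVP to B3LYP-D3(BJ)/def2-TZVP//B3LYP-D3(BJ)/def2-SVP moves the barrier, counted from the reactant at its lowest located minimum, by 0.8 kcal/mol: the two values count as about the same. The next level keeps the basis set of the geometry's own level and changes the functional. In electronic energy in the gas phase, the change from B3LYP-D3(BJ)/def2-SVP to PBE0-D3(BJ)/def2-SVP//B3LYP-D3(BJ)/def2-SVP raises the barrier, counted from the reactant at its lowest located minimum, by 4.3 kcal/mol. The last level keeps that basis set as well and changes the functional again. In electronic energy in the gas phase, the change from B3LYP-D3(BJ)/def2-SVP to ωB97X-D/def2-SVP//B3LYP-D3(BJ)/def2-SVP raises the barrier, counted from the reactant at its lowest located minimum, by 5.4 kcal/mol.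

How high is the barrier itself at each of the four levels, taken in the same order? With the saddle point and the minima on both sides kept as optimised at B3LYP-D3(BJ)/def2-SVP, the barrier in electronic energy above the reactant at its lowest located minimum in the gas phase comes to 22.2 kcal/mol at B3LYP-D3(BJ)/def2-SVP, 23.0 kcal/mol at B3LYP-D3(BJ)/def2-TZVP, 26.5 kcal/mol at PBE0-D3(BJ)/def2-SVP and 27.6 kcal/mol at ωB97X-D/def2-SVP.

One question is left: what separates the reactant from the product, at the same four levels and in the same order? The calculation has a reaction energy that comes to 13.7 kcal/mol in electronic energy between the reactant and the product, each at its lowest located minimum at B3LYP-D3(BJ)/def2-SVP in the gas phase. Beside it stands a reaction energy that comes to 14.4 kcal/mol in electronic energy between the reactant and the product, each at its lowest located minimum at B3LYP-D3(BJ)/def2-TZVP//B3LYP-D3(BJ)/def2-SVP in the gas phase. Then come a reaction energy that comes to 18.4 kcal/mol in electronic energy between the reactant and the product, each at its lowest located minimum at PBE0-D3(BJ)/def2-SVP//B3LYP-D3(BJ)/def2-SVP in the gas phase and a reaction energy that comes to 17.5 kcal/mol in electronic energy between the reactant and the product, each at its lowest located minimum at ωB97X-D/def2-SVP//B3LYP-D3(BJ)/def2-SVP in the gas phase.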